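Question: for the step `[H]/[N:7]=[C:6](\[O-])[C@H:4]([CH3:2])[N+:9](C)(C)CC>>O=[C:6]([NH2:7])[CH:4]=[CH2:2].CC[N:9](C)C`, how high is the barrier, how long are the breaking bonds at the saddle point, and what does the transition state look like?

The forecaster could see the drawn structures, the list of bonds that change, and the method and medium; it could see no number of the calculation. The reactant `[H]/[N:7]=[C:6](\[O-])[C@H:4]([CH3:2])[N+:9](C)(C)CC` carries a formal negative charge on the oxygen atom bonded to C6 and a formal positive charge on N9. N9 is bonded to C4, and C4 bears both the methyl carbon C2 and the carbon C6. Between reactant and products N7-H2 forms, while C2-H2 breaks and N9-C4 breaks. The products are `C=CC(N)=O` and `CCN(C)C`, both without formal charges.

The forecaster reasoned that a reactant with separated charges would be destabilised in the gas phase against two neutral products. It reasoned further that the new double bond would be conjugated with the amide carbonyl group. From these two points the forecaster concluded that the step would release much energy, and that the transition state should therefore be early and the barrier low. The forecaster judged N7 to be a strong base and the amine to be an excellent leaving group. Against this, the forecaster argued that the proton transfer would have to bend at H2, and that the lone pair on N7 would have to turn toward the methyl group. It expected a further cost from the need to align the two breaking bonds. The forecaster thought that the attraction between the anionic end and the ammonium group would be partly given up at the transition state. For the geometry, the forecaster assumed that N9-C4 would be weak in the reactant, so it expected a marked stretch of that bond. It expected C2-H2 to be stretched only moderately, with H2 still closer to carbon than to N7.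

The RGD1 data set reports no path followed from this saddle point at a DFT level; it assigned the saddle point to this reaction with a trained classifier. The saddle point and the energies are the set's: electronic energies at B3LYP-D3/TZVP in the gas phase, each side as the set optimised it, each molecule on its own. Ours, at B3LYP-D3(BJ)/def2-SVP on the set's geometries, are the bond orders (Wiberg, IAO basis) and the IAO charges.

The answer begins with the geometry of the saddle point. The bond to the leaving amine comes out as N9-C4 at 1.67 Å at the transition state. On that distance, the forecast of 2.10 Å for N9-C4 is 0.43 Å longer than the calculated value. The optimised structure then has C2-H2 at 1.49 Å, and beside it N7-H2 at 1.25 Å. The forecast that H2 would still be closer to carbon than to N7 does not hold. For the carbon-hydrogen distance: the forecast of 1.25 Å for C2-H2 is 0.24 Å shorter than the calculated value.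

The bond orders speak to the same three bonds. In them, the bond order of N9-C4 at the transition state, 0.72, is larger than that of C2-H2, 0.38. The new bond to nitrogen appears as N7-H2 with a bond order of 0.50 at the transition state. Expressed as shares of each bond's change: C2-H2 stands at 58% of its change in bond order, and N7-H2 stands at 54% of its change in bond order. For the amine, N9-C4 stands at 18% of its change in bond order. C2-H2 is further along than N9-C4 at the transition state. The bonds that only change their order are C4-C2 with a bond order of 1.18 at the transition state, C6-N7 with a bond order of 1.44, and the bond from C6 to oxygen, which goes from single to double. Over the set of bonds, the three forming and breaking bonds have made 43% of their change in bond order on average. As to the look of the saddle point, the blind forecast that the transition state would be early does not hold: the transition state is central.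

Now the energies. The calculation finds a reaction energy that comes to -16.0 kcal/mol. For the back reaction there is a reverse barrier above the separate products that comes to 44.5 kcal/mol. In the forward direction the result is a barrier above the reactant that comes to 28.6 kcal/mol. The blind forecast of 15.0 kcal/mol for the barrier lies 13.6 kcal/mol under the calculated value.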